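`C[CH:5](C)[S:9][S@:2](c1cccc(Cl)c1)=[O:6]`

Which bonds change in the step drawn below, and between which atoms? C5 is a secondary carbon: it bears two methyl groups and the hydrogen H5, and it is bonded to S9. S9 is a divalent sulfur that links C5 to S2. S2, a stereocentre as drawn, bears the doubly bonded oxygen O6 and a phenyl ring with a chlorine meta to S2. No atom carries a formal charge in the drawing. The step as drawn is `C[CH:5](C)[S:9][S@:2](c1cccc(Cl)c1)=[O:6]>>C[C:5](C)=[S:9].Clc1cccc([S:2][OH:6])c1`. As drawn, from left to right, this step is a syn elimination of a thiosulfinate over five centres, giving a thiocarbonyl compound and a sulfenic acid. The hydrogen H5 stands at one end of the chain of reacting atoms, on C5, and the oxygen O6 stands at the other end, on S2, with S9 between these two carbon and sulfur centres. H5-C5 breaks and H5-O6 forms. S9-S2 breaks, which parts the one molecule into two. C5-S9 rises to a double bond, and S2-O6 drops to a single bond. At the saddle point, H5, C5, S9, S2 and O6 form a ring of five atoms. In the products, C5 bears its doubly bonded S9 in place of H5, and S2 bears a hydroxyl group made up of O6 and the former H5.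

Both barriers count from the reactant at its lowest located minimum, at B3LYP-D3(BJ)/def2-SVP, with geometries and harmonic frequencies of that level, as an ideal gas at 298.15 K and 1 atm; in this class one molecule passes through the saddle point. Zero-point energy, thermal enthalpy and entropy all change on the way up; the first two changes, and minus the temperature times the third, make the electronic barrier a free energy of activation. This step has an electronic barrier of 17.2 kcal/mol; in free energy it stands at 13.5 kcal/mol: a correction of -3.7 kcal/mol. With 96 of the class's steps counted the median correction is -3.2 kcal/mol; four in five range from -4.1 kcal/mol to -2.8 kcal/mol; the step told here lies inside that range. Expect a further step's barrier in free energy to be its electronic barrier less 3.2 kcal/mol, with a margin of 0.9 kcal/mol, as in at least four of five counted steps of the class. Here: 14.0 kcal/mol with the median correction, 13.5 kcal/mol by the calculation: 0.5 kcal/mol apart, inside the margin. Oxidised sulfur needs a larger basis than def2-SVP. On the same geometries the more reliable ωB97M-V/def2-TZVP gives this step an electronic barrier of 29.9 kcal/mol.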